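Take the bonds that have to be made and broken in this reaction, and you have the whole change in front of you: `CC[C:2](=[CH2:3])[CH:5]=[O:6].C1[CH:1]=[CH:8]1>>CC[C:2]1=[CH:5][O:6][C@@H:8]2C[C@@H:1]2[CH2:3]1`. C3-C1 forms and O6-C8 forms: those are the two new bonds. And what breaks? No bond breaks outright. C3-C2, C5-O6 and C1-C8 each drop to a single bond, and C2-C5 rises to a double bond.

Now find those atoms in the structures. The open-chain reactant is the aldehyde `CC[C:2](=[CH2:3])[CH:5]=[O:6]`. C3 is its methylene end, C2 carries the ethyl group, C5 is the aldehyde carbon and O6 is the carbonyl oxygen. You are looking at a chain of four atoms, C3, C2, C5 and O6, with a double bond at each end. The other reactant is cyclopropene, `C1[CH:1]=[CH:8]1`. C1 and C8 are its two alkene carbons, and the third ring carbon, a methylene, carries no label.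

Where do the ends of the chain go? C3 goes to C1, and O6 goes to C8. That gives the product `CC[C:2]1=[CH:5][O:6][C@@H:8]2C[C@@H:1]2[CH2:3]1`. Count the double bonds: the reactants have three as drawn, and the product has one, C2-C5. The new ring of the product has six atoms: C2, C5, O6, C8, C1 and C3. It shares C1-C8 with the three-membered ring, and the ethyl group stays on C2. And the saddle point between these structures? In the calculation the reacting atoms form a ring of six atoms there, and the shape is exo.

No structure was relaxed in a solvent: each number there rests on single points at the gas-phase geometries and is set against the gas phase; energies are electronic, at B3LYP-D3(BJ)/def2-SVP, the barrier counted from the complex of the two partners; 0.5 kcal/mol or less counts as about the same. The calculation gives this step a barrier of 13.6 kcal/mol in the gas phase. O6 is the one atom among the six reacting atoms that is not a carbon. The conductor-like model leaves the barrier unchanged to the tenth of a kcal/mol in acetonitrile and leaves it unchanged to the tenth of a kcal/mol in toluene: both count as about the same as in the gas phase. SMD raises the barrier by 0.2 kcal/mol in acetonitrile and raises it by 0.2 kcal/mol in toluene: both count as about the same as in the gas phase. C1 and C8 each carry one hydrogen in cyclopropene as drawn. For each solvent the two continuum models, the conductor-like one and SMD, give barriers within 0.5 kcal/mol of each other. The charges are IAO charges. The labelled atoms are C3, C2, C5 and O6 of the aldehyde and C1 and C8 of cyclopropene, and at them C3-C1 and O6-C8 form, C2-C5 rises to a double bond, and C3-C2, C5-O6 and C1-C8 each drop to a single bond. The labelled atoms bear 0.12 e less charge, whatever its sign, at the transition state than at the reactant end of the path. In every 100 steps computed alike whose labelled atoms bear over 0.10 e less charge, signs aside, at the transition state, acetonitrile in the conductor-like model lowers the barrier in 31, raises it in 33 and leaves it about the same in 36: this step belongs to the 36 with about the same barrier; in SMD acetonitrile leaves this step's barrier about the same.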